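Look at the groups in this reaction before anything else: `CC(=O)[C:5]#[N+:6][N-:3]C.C[N:8]=[CH2:9]>>CC(=O)[C:5]1=[N:6][N:3](C)[CH2:9][N:8]1C`. What sits at the reacting atoms? You find an acetyl group on C5, a methyl group on N3, a methyl group on N8, and two hydrogens on C9, which makes C9 a methylene end. As drawn, from left to right, this step is a 1,3-dipolar cycloaddition of a nitrile imine to an imine.

What do you have on the left? Two molecules. The first is an open chain in which the carbonyl carbon of the acetyl group is joined to C5, C5 is joined to N6 by a triple bond, and N6 is joined to N3 by a single bond. N6 carries a formal positive charge and N3 a formal negative charge. The second molecule is a small imine, with N8 joined to C9 by a double bond.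

And on the right? You have one neutral molecule, a five-membered ring of three nitrogens and two carbons. Which bonds are new? C5-N8 forms, and N3-C9 forms. Which are gone? As drawn, no pair of atoms comes apart, but two multiple bonds change. C5-N6 is a double bond on the right, and N8-C9 drops to a single bond.

Both levels are run on one set of geometries, from B3LYP-D3(BJ)/def2-SVP; the comparison is of electronic energies in the gas phase; by reaction energy is meant the difference between the separate, relaxed molecules of the two sides. At B3LYP-D3(BJ)/def2-SVP this step's reaction energy is -64.9 kcal/mol; at B3LYP-D3(BJ)/def2-TZVP it is -55.9 kcal/mol, a shift of +9.0 kcal/mol. In this class, with 56 steps counted, the same change of level shifts the reaction energy by +7.8 kcal/mol in the median, by +6.6 kcal/mol to +9.8 kcal/mol in eight of ten; among those counted, this step lies inside that span. On a further step of the class, add 7.8 kcal/mol to its reaction energy at B3LYP-D3(BJ)/def2-SVP to estimate the one at B3LYP-D3(BJ)/def2-TZVP; 2.0 kcal/mol is the margin, that span's farthest reach from its median; that margin is on the change of level alone. Worked on this step, -64.9 kcal/mol plus 7.8 kcal/mol makes -57.1 kcal/mol; the value computed at B3LYP-D3(BJ)/def2-TZVP is -55.9 kcal/mol, 1.2 kcal/mol away, inside the margin; if the 7.8 kcal/mol is left out, the gap comes to 9.0 kcal/mol. B3LYP-D3(BJ)/def2-TZVP puts this step's reaction energy too high: on the same geometries ωB97M-V/def2-TZVP gives -66.6 kcal/mol.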